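`C[Si](C)(C)[C:1]1=[CH:9][O:5][C@@H:6]1C`

A: O5-C6 breaks. O5-C9 rises to a double bond, C1-C6 rises to a double bond, and C9-C1 drops to a single bond. Drawn, each reactant holds a four-membered ring, and each product is an open chain.

B: Which two reactants do we have, and what separates them?

A: The trimethylsilyl member is `C[Si](C)(C)[C:1]1=[CH:9][O:5][C@@H:6]1C`, and the ethoxycarbonyl member is `CCOC(=O)[C:1]1=[CH:9][O:5][C@@H:6]1C`. The one change is the group on C1. In the first, silicon is joined directly to C1; in the second, the carbonyl carbon of the ester group is.

B: Where does that put the group relative to the reacting atoms?

A: C1 is itself a reacting atom, an end of both C1-C6 and C9-C1. The breaking bond O5-C6 does not touch C1, but its atom C6 is joined to C1.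

B: Then three questions are open. What does the swap do to the barrier? How far has O5-C6 gone at each transition state? Where does each step end?

A: Start with the barrier. Energies are given in electronic energy at ωB97M-V/def2-TZVP//B3LYP-D3(BJ)/def2-SVP in the gas phase, unless something else is named, and a barrier is counted from the reactant at its lowest located minimum. In the calculation, going from the ethoxycarbonyl member to the trimethylsilyl member raises the barrier in electronic energy above the reactant at its lowest located minimum at ωB97M-V/def2-TZVP//B3LYP-D3(BJ)/def2-SVP in the gas phase by 2.7 kcal/mol, from 23.0 kcal/mol to 25.7 kcal/mol.

B: Now the transition states. The one bond that breaks is the one to ask about, next to the carbon bearing the group. How far has O5-C6 come in each member?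

A: The bond orders are of Wiberg's kind, in the IAO basis, at B3LYP-D3(BJ)/def2-SVP. For this bond, the share of its change in bond order that O5-C6 has made at the transition state of the ethoxycarbonyl member, 49%, and that at the transition state of the trimethylsilyl member, 50%, are about the same.

B: And where does each saddle point stand on its path?

A: In the calculation, the transition state is central in both members.

B: Where does each step end? Both products carry an aldehyde group, with O5 on C9, and a double bond from C1 to C6.

A: Comparing the two ends of the step, the reaction energy in electronic energy between the separate, relaxed molecules of the two sides at ωB97M-V/def2-TZVP//B3LYP-D3(BJ)/def2-SVP in the gas phase for the ethoxycarbonyl member, -19.0 kcal/mol, is higher than that for the trimethylsilyl member, -20.5 kcal/mol.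

B: What do the two barriers look like at the level used for the geometries?

A: There, the barrier in electronic energy above the reactant at its lowest located minimum at B3LYP-D3(BJ)/def2-SVP in the gas phase for the ethoxycarbonyl member, 19.8 kcal/mol, is lower than that for the trimethylsilyl member, 22.8 kcal/mol.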